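The drawing `[N-:1]=[N+:8]=[O:6].CCOC(=O)[C:4]1=[CH:5]CCCC1>>CCOC(=O)[C@:4]12CCCC[C@H:5]1[O:6][N:8]=[N:1]2` places the ester group on C4, one end of the ring double bond C5-C4, while C5, the other end, bears one hydrogen. Each of these two carbons is also joined to a ring methylene. On the other side stands a chain of three atoms with N8 in the middle, N1 at one end and O6 at the other. N1 carries a formal negative charge and N8 a formal positive charge.

The step drawn here, read from left to right, is a 1,3-dipolar cycloaddition of nitrous oxide to an alkene.

Partner A is `[N-:1]=[N+:8]=[O:6]`, which bears N1, O6 and N8, and partner B is `CCOC(=O)[C:4]1=[CH:5]CCCC1`, which bears C4 and C5. Two bonds have to form, O6-C5 and N1-C4. O6-N8 drops to a single bond, and C5-C4 drops to a single bond as well. The product thus holds a ring through C4, C5, O6, N8 and N1, and C4 ends up with the ester group, N1, C5 and a ring methylene as its four neighbours.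

The forecaster reasoned that partner A would resist bending out of its linear shape toward the bent geometry of the ring. The forecaster judged that this resistance would weigh on the barrier and that the ester group would give only mild activation. The forecaster expected the ester group to pull electron density out of C5. It reasoned that C5 would be the open end for bonding, while N1 should meet resistance at C4 from the ester group and the neighbouring ring methylene. The forecaster concluded that O6-C5 would be further along at the transition state than N1-C4, and that N1-C4 would remain clearly the longer bond there.

How long are the two forming bonds at the saddle point? The optimised structure has 1.98 Å for O6-C5 and 2.06 Å for N1-C4 at the transition state, with the reacting atoms in a ring of five atoms. As for the oxygen end, the forecast of 2.02 Å for O6-C5 was 0.04 Å too long, which counts as a hit. The forecast of 2.35 Å for N1-C4 was 0.29 Å too long. The path closes with O6-C5 at 1.44 Å at the product end of the path and N1-C4 at 1.49 Å.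

How far has each bond come? For this question, the charges are IAO charges and the bond orders are of Wiberg's kind, in the IAO basis, at B3LYP-D3(BJ)/def2-SVP. The bond order of O6-C5 at the transition state, 0.39, and that of N1-C4, 0.42, are about the same. O6-C5 has covered 43% of the way to its product bond order at the transition state, and N1-C4 has covered 44% of the way to its product bond order. Of the bonds drawn double, the calculation has O6-N8 with a bond order of 1.35 and C5-C4 with a bond order of 1.36. This is a central transition state, and along the path the bonds change in one stage. On the standing of the two forming bonds relative to each other, the blind forecast that O6-C5 would be further along than N1-C4 at the transition state stays open: the calculation does not settle it.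

Which way does charge move on the way to the saddle point? Partner B has given up 0.16 e of charge at the transition state, and partner A has taken up 0.16 e of charge at the transition state. In the frontier orbitals of the separate partners, the gap from the HOMO of partner B to the LUMO of partner A at B3LYP-D3(BJ)/def2-SVP, 6.4 eV, is smaller than the gap from the HOMO of partner A to the LUMO of partner B at B3LYP-D3(BJ)/def2-SVP, 8.4 eV.

What remains is the energy. Throughout, unless the sentence names something else, read every energy as electronic energy at ωB97M-V/def2-TZVP on geometries from B3LYP-D3(BJ)/def2-SVP in the gas phase and every barrier as measured from the separated molecules. The bending of the two partners into shape has its price: the electronic distortion energy of partner A at B3LYP-D3(BJ)/def2-SVP in the gas phase, 37.5 kcal/mol, is larger than that of partner B, 11.3 kcal/mol. Between them the calculation finds an electronic interaction energy of -23.8 kcal/mol between the two distorted partners at the transition state at B3LYP-D3(BJ)/def2-SVP in the gas phase. For the step as a whole, the computed result is a barrier that comes to 29.6 kcal/mol above the separated molecules, in electronic energy at ωB97M-V/def2-TZVP//B3LYP-D3(BJ)/def2-SVP in the gas phase. The blind forecast of 28.0 kcal/mol for the barrier in electronic energy above the separated molecules at ωB97M-V/def2-TZVP//B3LYP-D3(BJ)/def2-SVP in the gas phase was 1.6 kcal/mol too low, which counts as a hit. On the product side stands a -8.2 kcal/mol reaction energy between the separate, relaxed molecules of the two sides, in electronic energy at ωB97M-V/def2-TZVP//B3LYP-D3(BJ)/def2-SVP in the gas phase.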